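Notes to self on the shift in `C=[C:3](C)[C:6](N)(C(=O)O)[C-:4]=[NH2+:8]>>C=[C:3](C)/[C:4]([NH2:8])=[C:6](\N)C(=O)O`. Start with what sits where in the reactant `C=[C:3](C)[C:6](N)(C(=O)O)[C-:4]=[NH2+:8]`. C6 is a carbon with four substituents: an amino group, the carboxylic acid group, C3 and C4. C3 is the inner carbon of an isopropenyl group, so it carries a methyl group and a double bond to a terminal methylene. C4 is drawn with a negative formal charge and a double bond to N8, and N8 carries two hydrogens and a positive formal charge. C4 has only two neighbours, C6 and N8.

Now the product `C=[C:3](C)/[C:4]([NH2:8])=[C:6](\N)C(=O)O`. The isopropenyl group is attached through C3 to C4, and C6 keeps its amino group and its acid group. So C4-C3 forms and C6-C3 breaks. As drawn, C6-C4 rises to a double bond and C4-N8 drops to a single bond, which leaves N8 as a plain amino group and removes both formal charges. C3 moves from one carbon to its direct neighbour, so the reacting atoms C3, C4 and C6 make a ring of three atoms at the transition state.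

Questions to keep open while walking the path. Where on the path does the transition state lie? How high is it? Is there any resting place on the way? And where do C4-C3 and C6-C3 stand at the top and at the product end?

Conventions, once: the charges are IAO charges and the bond orders are of Wiberg's kind, in the IAO basis. For the energies, the level is B3LYP-D3(BJ)/def2-SVP in the gas phase and the energies are given in electronic energy, unless something else is named; a barrier is counted from the minimum at the reactant end of the path.

On the shape of the profile, the path has a single stage. That means there is one summit to locate, and the transition state comes at 49% of the stretch of the path in which the bonds change. The thing to look at there is C3 and its two contacts, one to the carbon it leaves and one to the carbon it joins. The calculation gives that at 49% of the stretch of the path in which the bonds change the electronic energy at B3LYP-D3(BJ)/def2-SVP in the gas phase is 26.0 kcal/mol above the minimum at the reactant end of the path, with C4-C3 at 1.80 Å (bond order 0.55), C6-C3 at 1.86 Å (0.50). As for the character of this summit, judged by how far the bond changes have come, the transition state is central.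

For each of the two bonds at C3 there is also a midpoint to note. For the new contact, C4-C3 reaches half of its change at 49% of the stretch of the path in which the bonds change. For the old one, C6-C3 reaches half of its change at 52% of that stretch.

The height of the step, then. The calculation gives a barrier of 26.0 kcal/mol in electronic energy above the minimum at the reactant end of the path at B3LYP-D3(BJ)/def2-SVP in the gas phase. With the second functional on the same geometry it gives a barrier of 30.7 kcal/mol in electronic energy above the minimum at the reactant end of the path at ωB97M-V/def2-TZVP//B3LYP-D3(BJ)/def2-SVP in the gas phase.

Last thing to check is the product end of the stretch. What to look at there is again C3: its distance to C4, its distance to C6, and the energy that goes with them. The calculation finds that at 98% of the stretch of the path in which the bonds change the electronic energy at B3LYP-D3(BJ)/def2-SVP in the gas phase is 0.9 kcal/mol above the minimum at the reactant end of the path, with C4-C3 at 1.53 Å (bond order 1.02), C6-C3 at 2.21 Å (0.07).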